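Which bonds change in the step `O=C(c1ccc([C:8]#[N+:2][S-:7])cc1)C(F)(F)F.N#C[C:1]#[C:4]C#N>>N#C[c:1]1[c:8](-c2ccc(C(=O)C(F)(F)F)cc2)[n:2][s:7][c:4]1C#N`, and how high is its barrier?

C8 carries an aryl group, a benzene ring with a trifluoroacetyl group para to C8, and that aryl group is the only substituent on C8. C8 is triple-bonded to N2, which bears the formal positive charge. N2 is joined to S7, which bears the formal negative charge and has no other neighbour. The reacting chain of this reactant therefore runs C8, N2, S7, with C8 and S7 as its two ends.

The other reactant is an alkyne: C1 and C4 are joined by a triple bond, and each of them bears a cyano group. Both ends of that triple bond carry the same group, so one product results whichever way round the two reactants meet.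

The product `N#C[c:4]1[s:7][n:2][c:8](-c2ccc(C(=O)C(F)(F)F)cc2)[c:1]1C#N` shows what the step has to do. C8-C1 forms and S7-C4 forms, and these two new bonds close a ring. That ring has five atoms, in the order C1, C8, N2, S7, C4, and it is an isothiazole. The aryl group stays on C8 with its trifluoroacetyl group untouched, and the cyano groups stay on C1 and C4. N2 and S7 bear no formal charge in the product as drawn. No atom leaves either reactant, and the two reactants become one molecule in this single step.

How high is the barrier to closing this ring?

Energies are electronic, at B3LYP-D3(BJ)/def2-SVP; the barrier is counted from the complex of the two partners; each number in a solvent rests on single points at the gas-phase geometries and is set against the gas phase; 0.5 kcal/mol or less counts as about the same.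

The calculation finds a barrier of 10.2 kcal/mol in the gas phase.

For acetonitrile, the conductor-like model lowers the barrier by 0.8 kcal/mol; SMD lowers it by 0.1 kcal/mol: the second counts as about the same as in the gas phase.

For toluene, the conductor-like model lowers the barrier by 0.5 kcal/mol; SMD raises it by 0.5 kcal/mol: both count as about the same as in the gas phase.

In the conductor-like model the barrier comes out about the same in acetonitrile and in toluene: 0.3 kcal/mol apart.

Charges are IAO charges.

The labelled atoms are C8, N2 and S7 of the aryl-bearing reactant and C1 and C4 of the alkyne: C8-C1 and S7-C4 form between them, while C8-N2 and C1-C4, triple bonds in the reactants as drawn, become ring bonds of the product.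

The labelled atoms bear 0.32 e more charge, whatever its sign, at the transition state than at the reactant end of the path.

Of every 100 steps computed alike whose labelled atoms bear over 0.10 e more charge, signs aside, at the transition state, acetonitrile in the conductor-like model lowers the barrier in 62, leaves it about the same in 21 and raises it in 17: this step is one of the 62 with the lower barrier; in SMD acetonitrile leaves this step's barrier about the same.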